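I start where the forecaster started, with the two structures and nothing else. The forecaster pictured one rearrangement in which the acetyl carbon would travel across the enamine unit while a small ring closes beside it. I want to follow that thought and then check it item by item.

The reactant is `C=[C:3](C/[CH:2]=[CH:7]\N)[C:8](C)=O`. C3 carries a terminal methylene, the acetyl carbon C8 and a methylene linker. That linker leads to C2. C2 is doubly bonded to C7, and C7 bears the amino group. The product is `C=[C:3]1C[CH:2]1[CH:7](N)[C:8](C)=O`. I read off the changes. C8-C3 breaks. C8-C7 forms. C3-C2 forms, and with the linker that gives a three-membered ring in the drawn product. C7-C2 drops to a single bond. The terminal methylene on C3 becomes exocyclic. The acetyl group ends on the carbon that bears nitrogen.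

Now the forecaster's reasoning. The forecaster reasoned that the amino group would push C2 toward C3. It reasoned that the acetyl group should be willing to move as an acyl fragment onto the carbon next to nitrogen. The forecaster mistakenly thought that the terminal methylene would let C3 keep its conjugation while it trades one bond for another; the double bond survives in the drawn product, but its conjugation with the carbonyl is lost. Against that, the forecaster argued that a full carbon-carbon single bond would have to give way while its replacement was still weakly made, and that the product ring would be costly. The forecaster concluded that the push from nitrogen and the pull from the carbonyl should bring the barrier below that of a plain shift of this type. For the geometry, the forecaster expected the breaking bond to be clearly stretched. It reasoned that ring closure would trail the departure of the acyl group, so the ring bond should be the longer of the two. The forecaster judged that the bond changes would be roughly balanced, so the saddle point should be central.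

That is the whole of the expectation. I move to the calculation and take geometry before energy.

What does the reacting core look like? At the saddle point the reacting atoms C3, C2, C7 and C8 form a ring of four atoms. I begin with the bond that has to go. The optimised reactant has C8-C3 at 1.50 Å at the reactant end of the path. At the saddle point I find C8-C3 at 1.70 Å at the transition state. For this bond, the forecast of 2.05 Å for C8-C3 is 0.35 Å longer than the calculated value.

Next the ring bond. The calculation has C3-C2 at 1.75 Å, and the path ends with C3-C2 at 1.47 Å at the product end of the path. The blind forecast of 2.15 Å for C3-C2 at the transition state is 0.40 Å longer than the calculated value.

The third bond is the new link of the acyl carbon. The saddle point shows C8-C7 at 1.67 Å.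

Lengths are one measure. I also want to know how far each bond has come. A convention is needed: bond orders are Wiberg bond orders in the IAO basis and charges are IAO charges, at B3LYP-D3(BJ)/def2-SVP. In these terms, C8-C7 has covered 80% of the way to its product bond order at the transition state. For the ring bond, C3-C2 has covered 47% of the way to its product bond order. C8-C3 has covered 32% of the way to its product bond order. By this measure, the guess that ring closure would trail the departure of the acyl group does not hold. Nor does the guess that the old bond would give way while its replacement was still weakly made. Averaging is the next step, and the three forming and breaking bonds have made 53% of their change in bond order on average. On where the saddle point lies between the two ends, the blind forecast that the transition state would be central holds: the saddle point is central.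

Only the energy is left. I fix the terms: the level is ωB97M-V/def2-TZVP//B3LYP-D3(BJ)/def2-SVP in the gas phase and the energies are given in electronic energy, unless something else is named; a barrier is counted from the minimum at the reactant end of the path. What does the reaction cost from end to end? The computed path has a reaction energy of 23.0 kcal/mol in electronic energy between the minima at the two ends of the path at ωB97M-V/def2-TZVP//B3LYP-D3(BJ)/def2-SVP in the gas phase. How high is the climb? I check another functional on the same structures and get an 83.6 kcal/mol barrier in electronic energy above the minimum at the reactant end of the path at M06-2X/def2-TZVP//B3LYP-D3(BJ)/def2-SVP in the gas phase. The value to be judged is an 83.9 kcal/mol barrier in electronic energy above the minimum at the reactant end of the path at ωB97M-V/def2-TZVP//B3LYP-D3(BJ)/def2-SVP in the gas phase. As to the height, the blind forecast of 36.0 kcal/mol for the barrier in electronic energy above the minimum at the reactant end of the path at ωB97M-V/def2-TZVP//B3LYP-D3(BJ)/def2-SVP in the gas phase lies 47.9 kcal/mol under the calculated value.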